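`[CH:2]#[N+:9][O-:4].COC[CH:1]=[CH2:3]>>COC[C@H:1]1[O:4][N:9]=[CH:2][CH2:3]1`

`O=[N+]([O-])c1ccc([C:2]#[N+:9][O-:4])cc1.COC[CH:1]=[CH2:3]>>COC[C@H:1]1[O:4][N:9]=[C:2](c2ccc([N+](=O)[O-])cc2)[CH2:3]1`

The two reactions drawn here belong to one class: read from left to right, each is a 1,3-dipolar cycloaddition of a nitrile oxide to an alkene.

The two structures differ at one position: C2 of the nitrile oxide carries a hydrogen atom in the hydrogen member and a 4-nitrophenyl group in the 4-nitrophenyl member. That group is a benzene ring joined to C2 through one ring carbon, with a nitro group on the ring carbon opposite. C2 is itself a reacting atom, one that gains a bond, and the changed group stands directly on it. In both members the nitrile oxide is drawn as the chain C2, N9, O4, with a triple bond between C2 and N9, a formal positive charge on N9 and a formal negative charge on O4. The partner in both is allyl methyl ether: its double bond joins C1 and C3, C3 is an unsubstituted methylene end, and C1 bears a methoxymethyl group. Two bonds form in each reaction: C2-C3 joins the nitrile oxide carbon to the methylene end, and O4-C1 joins the oxygen to the substituted alkene carbon. No bond is drawn as breaking. C2-N9 drops to a double bond, and C3-C1 drops to a single bond. Each product is a neutral ring of five atoms, running O4, N9, C2, C3, C1, with the methoxymethyl group on C1 and the hydrogen atom or the 4-nitrophenyl group on C2.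

The numbers compared are electronic energies in the gas phase; two barriers that lie 1.0 kcal/mol or less apart count as too close to call; each structure is the one optimised at B3LYP-D3(BJ)/def2-SVP, whatever the level of its energy; for either member a barrier is the height above the separated molecules.

At B3LYP/def2-SVP one finds a barrier of 14.8 kcal/mol for the hydrogen member and of 12.9 kcal/mol for the 4-nitrophenyl member: the two lie 1.9 kcal/mol apart, and the 4-nitrophenyl member has the lower barrier.

The barriers at B3LYP-D3(BJ)/def2-SVP are 9.6 kcal/mol for the hydrogen member and 6.0 kcal/mol for the 4-nitrophenyl member; the gap is 3.6 kcal/mol, and the lower barrier is the 4-nitrophenyl member's.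

The barriers move by -5.2 kcal/mol for the hydrogen member and by -6.9 kcal/mol for the 4-nitrophenyl member between B3LYP/def2-SVP and B3LYP-D3(BJ)/def2-SVP; taken as the 4-nitrophenyl member's barrier less the hydrogen member's, the gap is -1.9 kcal/mol at B3LYP/def2-SVP and -3.6 kcal/mol at B3LYP-D3(BJ)/def2-SVP, a move of 1.7 kcal/mol.

Over 781 counted pairs, made of 884 reactions of this class, 7.6 kcal/mol is the median size of a barrier's move and 0.5 kcal/mol that of a gap's; eight of ten gaps move by 1.2 kcal/mol or less; the order that is called at B3LYP/def2-SVP, in 420 pairs, stands at B3LYP-D3(BJ)/def2-SVP in 353, is turned round in 8 and is too close to call in 59; this pair is among those counted.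

If a further pair of this class is in question, the gap at B3LYP-D3(BJ)/def2-SVP is estimated as the gap at B3LYP/def2-SVP, plus or minus 1.2 kcal/mol in eight cases of ten; against a gap's 0.5 kcal/mol, a barrier's own median move is 7.6 kcal/mol: twice as much or more; none of these numbers says how accurate either level is.

This pair's gap moves by 1.7 kcal/mol, beyond the allowance of 1.2 kcal/mol; the 4-nitrophenyl member has the lower barrier at B3LYP/def2-SVP and at B3LYP-D3(BJ)/def2-SVP alike: the order holds.

How often such an estimate holds was counted on some computed cases of the class; for further cases it may hold less often.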